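Which bonds change between the two structures below, and how high is the barrier that separates them?

In `CC(C)C[C:1]1=[CH:8]CCC[C@@H:3]1[N:7]=[N+:4]=[N-:2]` the azide group sits through its nitrogen N7 on C3, a ring carbon that also bears a hydrogen; the neighbouring ring carbon C1 bears an isobutyl group and is double-bonded to C8, which bears a hydrogen. The other side of the step is `CC(C)C[C:1]1=[CH:3]CCC[C@H:8]1[N:2]=[N+:4]=[N-:7]`. As drawn, from left to right, this step is a [3,3]-sigmatropic shift of an allylic azide (Winstein rearrangement). The two sides of this step are mirror images of one molecule, which a drawing without stereo marks does not show: the step is degenerate.

The ring in each structure has six members, all carbon. Three methylene groups join C3 to C8 along that ring, and C1 stands between these two atoms on the other side. N2, the terminal nitrogen of the azide group in the reactant, forms a new bond to C8, and the N7-C3 bond breaks. C1-C8 drops to a single bond, and C3-C1 rises to a double bond. The formal negative charge stands on N2 in the reactant and on N7 in the product, where N7 is the terminal nitrogen.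

Every barrier is taken from the reactant at its lowest located minimum; no structure was relaxed in a solvent model: each such model acts on the gas-phase geometries as they are; the level is B3LYP-D3(BJ)/def2-SVP throughout, and the kind of energy is electronic. The barrier of this step is 23.7 kcal/mol in the gas phase, 21.1 kcal/mol in a conductor-like polarizable continuum model of acetonitrile: a change of -2.6 kcal/mol. With 140 steps of this class counted, eight of ten shifts lie from -2.6 kcal/mol to -0.7 kcal/mol, around a median of -1.7 kcal/mol; this step, itself not counted, lies at the lower edge of that span; most steps with a note of their own were left out of such counts, and so was this one. If a further step of this class is in question, take 1.7 kcal/mol off the value in the gas phase, and the result estimates that step's barrier in the conductor-like model of acetonitrile; that estimate has a margin of 1.0 kcal/mol (so far does the span reach from its median); the margin is on the shift alone, not on how true the continuum model is; with 1.0 kcal/mol of margin on 1.7 kcal/mol, eight cases of ten share the sign of the shift, while its size runs from -2.6 kcal/mol to -0.7 kcal/mol. With this step's own numbers the rule reads 23.7 kcal/mol less 1.7 kcal/mol, or 22.0 kcal/mol; the calculation in the conductor-like model of acetonitrile gives 21.1 kcal/mol; the gap, 0.9 kcal/mol, lies inside the margin; without the 1.7 kcal/mol of the rule the gap is 2.6 kcal/mol.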